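In `CC(C)(C)[C:8]1=[CH:1][C@H:3](C)[S:2](=O)(=O)[CH2:7]1>>CC(C)(C)[C:8](/[CH:1]=[CH:3]\C)=[CH2:7].O=[S:2]=O`, a methyl group and one hydrogen sit on C3 and two hydrogens on C7, the two carbons bonded to S2, which also carries two oxygens. A tert-butyl group stands on C8, the ring neighbour of C7, and C8 is double-bonded to C1, which bears one hydrogen and is the ring neighbour of C3. The reactant is a five-membered ring of four carbons and one sulfur, with one carbon-carbon double bond in it. C3 is its one stereogenic centre. In the step drawn, C3-S2 breaks and C7-S2 breaks, and S2 departs with its two oxygens as a molecule of sulfur dioxide. The ring is gone, and an open diene takes its place: C3-C1 rises to a double bond, in the (Z) form as drawn, C8-C7 rises to a double bond, and C1-C8 drops to a single bond. C7 is now a methylene end. This reaction's class has a card (a summary in numbers, counted over reactions of one class), which rests on 35 reactions of our own computing; each is, as drawn, a cheletropic loss of sulfur dioxide from a 3-sulfolene to a diene; these reactions all start from a 3-sulfolene with a methyl group on a saturated ring carbon and a group on a double-bond carbon; of each the card counts the path that forms the new stereogenic double bond in the (Z) form. From member to member of the card the group on the double-bond carbon farther from the methyl group changes; as drawn they differ in nothing else. The setting: electronic energy, ωB97M-V/def2-TZVP//B3LYP-D3(BJ)/def2-SVP, the gas phase; a barrier is measured from the minimum at the reactant end of the path. The card's barriers: median 37.7 kcal/mol; eight in ten from 36.5 kcal/mol to 39.0 kcal/mol. With each member left out in turn, the median of the others misses its barrier by 0.9 kcal/mol on the mean and comes within two kcal/mol for 94% of them. The other members' median gives this reaction 37.7 kcal/mol. Computed for this reaction itself, the barrier is 39.9 kcal/mol. Among the card's barriers this one lies over the upper end of the span that holds eight of ten. The estimate is 2.2 kcal/mol too low; this miss is larger than the card's mean error, 0.9 kcal/mol. The two breaking bonds go by length on the card: the shorter of each reaction with the shorter ones, the longer with the longer; at the saddle point, the shorter breaking bond (C7-S2 here) measures 2.16 Å to 2.30 Å in eight of ten of the card's reactions, 2.24 Å by the card's estimate and 2.24 Å in the calculation; the longer breaking bond (C3-S2 here) measures 2.42 Å to 2.52 Å in eight of ten of the card's reactions, 2.46 Å by the card's estimate and 2.50 Å in the calculation.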